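What happens to the bonds in the step `N#C[C:9]1=[CH:6][C@@H:7]2[CH2:11][CH2:8][C@H:10]1[C:5](C(F)(F)F)=[C:4]2[N+](=O)[O-]>>N#C[c:9]1[cH:10][c:5](C(F)(F)F)[c:4]([N+](=O)[O-])[cH:7][cH:6]1.[CH2:8]=[CH2:11]`, and how does this step stand within its class?

The bonds that have to be broken are C7-C11 and C10-C8, and no bond has to be made between atoms that are unbonded on the left-hand side. The step drawn here, read from left to right, is a retro-Diels-Alder loss of an alkene from a bicyclooctadiene to an arene.

The reactant has two bridgehead carbons, C7 and C10, each carrying one hydrogen, and three bridges join them. One bridge is C6-C9, drawn as a double bond, with a hydrogen on C6 and the cyano group on C9. Another is C4-C5, also drawn double, with the nitro group on C4 and the trifluoromethyl group on C5. The remaining bridge is C8-C11, drawn as a single bond, with two hydrogens on each of its carbons, C11 bonded to C7 and C8 bonded to C10.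

One molecule on the left gives two on the right. The first of these is ethene, made of C8 and C11, and here C8-C11 rises to a double bond. The second is a substituted benzene, whose ring atoms C7, C6, C9, C10, C5 and C4 already form a closed ring in the reactant. In this ring C7-C6, C7-C4, C9-C10 and C10-C5, all drawn single on the left, gain double-bond character. C6-C9 and C5-C4, drawn double on the left, are now ring bonds of the arene. On the arene the cyano and nitro groups stand para to each other, and the trifluoromethyl group stands ortho to the nitro group.

All energies are electronic energies in the gas phase; only the level of the energy changes: the geometries are those of B3LYP-D3(BJ)/def2-SVP; reaction energies are differences between the separate, relaxed molecules of the two sides. The reaction energy of this step is 5.3 kcal/mol at B3LYP-D3(BJ)/def2-SVP, -0.9 kcal/mol at B3LYP-D3(BJ)/def2-TZVP; that is a shift of -6.2 kcal/mol; the two levels give the reaction energy opposite signs. Over 149 counted steps of this class, shifts run from -6.6 kcal/mol to -5.8 kcal/mol in eight cases of ten, with a median of -6.1 kcal/mol; this step is among those counted and lies inside that span. For a further step in this class, take 6.1 kcal/mol off the value at B3LYP-D3(BJ)/def2-SVP, and the result estimates its reaction energy at B3LYP-D3(BJ)/def2-TZVP; the margin is 0.5 kcal/mol (how far the span above reaches from its median); the margin tells how well the one level can stand in for the other in this class, not how accurate either is. Applied to this step, the rule turns 5.3 kcal/mol into -0.8 kcal/mol (less 6.1 kcal/mol); the calculation at B3LYP-D3(BJ)/def2-TZVP has -0.9 kcal/mol; 0.1 kcal/mol apart, inside the margin. B3LYP-D3(BJ)/def2-TZVP puts this step's reaction energy too low: on the same geometries ωB97M-V/def2-TZVP gives +8.1 kcal/mol. In electronic energy the step is therefore uphill, not downhill.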